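The forecaster looked at `c1cc([C:7]([CH:2]=[C:1]=[O:4])=[O:8])ccn1.CO[C:3]#[CH:10]>>CO[c:3]1[o:8][c:7](-c2ccncc2)[cH:2][c:1](=[O:4])[cH:10]1` and expected the closing of the new ring to release a great deal of energy.

The step drawn here, read from left to right, is a [4+2] cycloaddition of an alpha-oxoketene with an alkyne to a 4H-pyran-4-one.

Partner A is `[O:4]=[C:1]=[CH:2][C:7](=[O:8])c1ccncc1`, which bears C1, C2, O4, C7 and O8, and partner B is `[CH:10]#[C:3]OC`, which bears C3 and C10. In the drawing, partner A runs through O8, C7, C2 and C1 as a chain of four atoms. O4 stands on the ketene carbon C1, and the pyridine ring stands on C7, where it simply rides along. Partner B carries its methoxy group on C3, and C10 is the end that bears the hydrogen. Two bonds form, O8-C3 and C1-C10. The product ring has six atoms. In that product O8 is the ring oxygen, C3 keeps the methoxy group, and C1 carries O4 as a carbonyl group.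

The forecaster reasoned that a step releasing so much energy should reach its transition state early. It reasoned that the ketene carbon C1 would be strongly electrophilic and that the pyridyl ketone conjugated to it would make it more so. It reasoned that the methoxy group on C3 would push electron density onto C10 and make C10 the nucleophilic end. The forecaster concluded that C10 would attack C1 and that C1-C10 would be well advanced at the transition state. It expected O8-C3 to stay much longer, with O8 trailing on its way to the carbon best able to carry a developing positive charge. The forecaster judged alpha-oxoketenes highly reactive and electron-rich alkynes good partners for them. It concluded that the barrier should stay moderate.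

The optimised saddle point has C1-C10 at 2.12 Å at the transition state. The forecast of 2.15 Å for C1-C10 is 0.03 Å longer than the calculated value and counts as a hit. The other new contact, on the oxygen side, shows O8-C3 at 2.67 Å. The forecast of 2.65 Å for O8-C3 is 0.02 Å shorter than the calculated value and counts as a hit. The product has C1-C10 at 1.46 Å at the product end of the path and O8-C3 at 1.35 Å.

Next comes the state of the bonds at the saddle point. The charges are IAO charges and the bond orders are of Wiberg's kind, in the IAO basis, at B3LYP-D3(BJ)/def2-SVP. The two forming bonds carry a bond order of 0.29 for C1-C10 at the transition state and a bond order of 0.02 for O8-C3. The bonds along the chain of partner A carry a bond order of 1.18 for C7-C2, a bond order of 1.65 for O8-C7 and a bond order of 1.46 for C2-C1. The ketene oxygen and the alkyne show a bond order of 1.96 for O4-C1 and a bond order of 2.41 for C3-C10. C1-C10 has made 26% of its change in bond order, and O8-C3 has made 2% of its change in bond order. On average the two forming bonds stand at 14% of their change in bond order. The blind forecast that the transition state would be early holds: the saddle point is early. The path has a single stage.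

Now the energies. What follows is electronic energy at ωB97M-V/def2-TZVP on geometries from B3LYP-D3(BJ)/def2-SVP in the gas phase wherever nothing else is named, with each barrier counted from the separated molecules. The price of reaching the saddle point comes to each partner on its own account. The electronic distortion energy of partner A at B3LYP-D3(BJ)/def2-SVP in the gas phase, 15.4 kcal/mol, is larger than that of partner B, 5.1 kcal/mol. The return on that price, once the two partners feel each other, is an electronic interaction energy of -18.3 kcal/mol between the two distorted partners at the transition state at B3LYP-D3(BJ)/def2-SVP in the gas phase. Charge moves between them as well: partner A has taken up 0.23 e of charge at the transition state, and partner B has given up 0.23 e of charge at the transition state. The orbitals of the separate molecules give the setting for that. The gap from the HOMO of partner B to the LUMO of partner A at B3LYP-D3(BJ)/def2-SVP, 4.3 eV, is smaller than the gap from the HOMO of partner A to the LUMO of partner B at B3LYP-D3(BJ)/def2-SVP, 8.6 eV.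

For the whole step, the calculation gives a reaction energy in electronic energy between the separate, relaxed molecules of the two sides at ωB97M-V/def2-TZVP//B3LYP-D3(BJ)/def2-SVP in the gas phase that comes to -71.4 kcal/mol. The climb to the saddle point has two figures. One is a barrier in electronic energy above the separated molecules at B3LYP-D3(BJ)/def2-SVP in the gas phase that comes to 2.1 kcal/mol. The other is a barrier in electronic energy above the separated molecules at ωB97M-V/def2-TZVP//B3LYP-D3(BJ)/def2-SVP in the gas phase that comes to 9.0 kcal/mol. The blind forecast of 13.0 kcal/mol for the barrier in electronic energy above the separated molecules at ωB97M-V/def2-TZVP//B3LYP-D3(BJ)/def2-SVP in the gas phase lies 4.0 kcal/mol over the calculated value.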